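`C[c:1]1[n:2][n:11][cH:7][n:4][n:5]1.C[C:8]#[C:6]Br`

The question is how high the barrier of this step stands, and what happens to that number as the kind of energy changes. In the six-membered ring, the carbon C1 bears a methyl group and the carbon C7 bears a hydrogen, while N2, N11, N4 and N5 carry no substituent. In the alkyne, C8 bears a methyl group and C6 bears a bromine. The step as drawn is `C[c:1]1[n:2][n:11][cH:7][n:4][n:5]1.C[C:8]#[C:6]Br>>C[C@@:1]12[N:2]=[N:11][C@@H:7]([N:4]=[N:5]1)[C:6](Br)=[C:8]2C`.

Two bonds form, C1-C8 and C7-C6. The alkyne bond C8-C6 drops to a double bond. N5-N4 and N2-N11 each rise to a double bond. C1-N5, C1-N2, N4-C7 and N11-C7 each drop to a single bond.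

The step drawn here, read from left to right, is a Diels-Alder reaction of an azine with an alkyne.

The forecaster judged the ring a moderately good electrophile and thought its one methyl group would detract only slightly from that. The methyl group on C8 should help the alkyne as a nucleophile, and the bromine on C6 should do little for reactivity. The two methyl groups on C1 and C8 would meet at the new bond, and that should push the barrier up a little. For the reaction energy, the forecaster expected the exchange of two pi bonds for two sigma bonds to favour the product strongly. The ring was expected to give up only a modest stabilization, and the new bicyclic cage should cost something in return. The step should run clearly downhill overall.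

For everything that follows, unless the sentence names something else, read every energy as electronic energy at ωB97M-V/def2-TZVP on geometries from B3LYP-D3(BJ)/def2-SVP in the gas phase and every barrier as measured from the separated molecules. The bare electronic energy gives a barrier of 20.9 kcal/mol at ωB97M-V/def2-TZVP//B3LYP-D3(BJ)/def2-SVP in the gas phase, in electronic energy, above the separated molecules. On this quantity, the blind forecast of 23.0 kcal/mol for the barrier in electronic energy above the separated molecules at ωB97M-V/def2-TZVP//B3LYP-D3(BJ)/def2-SVP in the gas phase turned out 2.1 kcal/mol too high.

Zero-point energy enters next, and the step then has a barrier of 22.2 kcal/mol at ωB97M-V/def2-TZVP//B3LYP-D3(BJ)/def2-SVP in the gas phase, in electronic energy with zero-point energy, above the separated molecules. Going from electronic energy to enthalpy at B3LYP-D3(BJ)/def2-SVP in the gas phase moves the barrier, counted from the separated molecules, by 0.4 kcal/mol: the two values count as about the same. The free energy brings the entry a barrier of 35.5 kcal/mol at ωB97M-V/def2-TZVP//B3LYP-D3(BJ)/def2-SVP in the gas phase, in free energy (harmonic, 1 atm), above the separated molecules. Treating the low modes after Grimme gives a barrier of 35.3 kcal/mol at ωB97M-V/def2-TZVP//B3LYP-D3(BJ)/def2-SVP in the gas phase, in free energy (low modes after Grimme, 1 atm), above the separated molecules.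

The standard state of a free energy for dissolved molecules is the reference concentration at which each species is counted, given as a molarity in place of a pressure. On that footing the step has a barrier of 33.6 kcal/mol at ωB97M-V/def2-TZVP//B3LYP-D3(BJ)/def2-SVP in the gas phase, in free energy (harmonic, 1 M), above the separated molecules. The low modes after Grimme on the same footing give a barrier of 33.4 kcal/mol at ωB97M-V/def2-TZVP//B3LYP-D3(BJ)/def2-SVP in the gas phase, in free energy (low modes after Grimme, 1 M), above the separated molecules.

That leaves where the step leads. The calculation finds a -43.3 kcal/mol reaction energy at ωB97M-V/def2-TZVP//B3LYP-D3(BJ)/def2-SVP in the gas phase, in electronic energy, between the separate, relaxed molecules of the two sides. The blind forecast of -28.0 kcal/mol for the reaction energy in electronic energy between the separate, relaxed molecules of the two sides at ωB97M-V/def2-TZVP//B3LYP-D3(BJ)/def2-SVP in the gas phase turned out 15.3 kcal/mol too high. The path itself has a -37.8 kcal/mol reaction energy at ωB97M-V/def2-TZVP//B3LYP-D3(BJ)/def2-SVP in the gas phase, in electronic energy, between the minima at the two ends of the path. The geometry method gives a -35.4 kcal/mol reaction energy at B3LYP-D3(BJ)/def2-SVP in the gas phase, in electronic energy, between the minima at the two ends of the path.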